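Question: follow the reaction `CSc1ccc([N:9]=[N+:4]=[N-:5])cc1.C/[CH:6]=[CH:2]\C=O>>CSc1ccc([N:9]2[N:4]=[N:5][C@@H:6](C)[C@H:2]2C=O)cc1` from its reactant end to its product end, and say where the transition state lies and how high the barrier is.

Answer: two bonds have to be made, N9-C2 and N5-C6. Nothing is broken outright: N9-N4 drops to a single bond, and C2-C6 drops to a single bond. N9 is the azide nitrogen that carries the aryl ring, with the methylthio group on the ring carbon opposite. N5 is the terminal nitrogen of the azide. N4 is the central nitrogen, with the formal positive charge as drawn, while N5 has the negative one. In the other molecule, C2 carries the carbonyl group, C6 carries the methyl group, and a double bond joins the two. The new bonds thus link the two ends of the azide to the two ends of that double bond: N9 goes to the carbon with the carbonyl group, and N5 goes to the carbon with the methyl group. N4 gets no new partner and stays between N9 and N5. The five atoms N9, N4, N5, C6 and C2 close a ring in the drawn product, and in that ring a double bond stands between N4 and N5. The aryl ring stays on N9, and the carbonyl and methyl groups stay on C2 and C6.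

The step drawn here, read from left to right, is a 1,3-dipolar cycloaddition of an azide to an alkene.

Now the path itself. The level is B3LYP-D3(BJ)/def2-SVP in the gas phase and the energies are given in electronic energy, unless something else is named; a barrier is counted from the complex of the two partners. Charges are IAO charges and bond orders are Wiberg bond orders in the IAO basis. Take the atom pairs N9 and C2, N5 and C6: at 23% of the stretch of the path in which the bonds change the electronic energy at B3LYP-D3(BJ)/def2-SVP in the gas phase is 15.3 kcal/mol above the complex of the two partners, with N9-C2 at 2.40 Å (bond order 0.12), N5-C6 at 2.27 Å (0.18).

Where does the transition state lie? The transition state comes at 44% of the stretch of the path in which the bonds change. How far have the two forming bonds come there? The two forming bonds have made 38% of their change in bond order at the transition state, on average: by that measure (under 40% early, over 60% late) it is early; where it lies on the way, in per cent of the stretch, is another measure. The shape of the transition state is s-trans, with the oxygen of the non-reacting carbonyl group on C2 on the side of its bond to C2 away from the double bond C2-C6, and the reacting atoms form a ring of five atoms.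

How high is the barrier? The calculation gives a 19.3 kcal/mol barrier in electronic energy above the complex of the two partners at B3LYP-D3(BJ)/def2-SVP in the gas phase. Beside it stands a 23.6 kcal/mol barrier in electronic energy above the complex of the two partners at ωB97M-V/def2-TZVP//B3LYP-D3(BJ)/def2-SVP in the gas phase. The path runs in one stage.

Then the eye goes back to N9-C2 and N5-C6: at 74% of the stretch of the path in which the bonds change the electronic energy at B3LYP-D3(BJ)/def2-SVP in the gas phase is 9.0 kcal/mol above the complex of the two partners, with N9-C2 at 1.92 Å (bond order 0.61), N5-C6 at 1.59 Å (0.86). The point at 74% of that stretch is not the path's end: its energy stands 25.9 kcal/mol above the minimum at the product end of the path. The step has a reaction energy in electronic energy between the minima at the two ends of the path at B3LYP-D3(BJ)/def2-SVP in the gas phase that comes to -16.9 kcal/mol.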